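Reading the step `C=C/C=C/[c:1]1o[cH:6][cH:3][cH:5]1.N#C[C:8](C#N)=[CH2:9]>>C=C/C=C/[C@:1]12O[C@H:6]([CH:3]=[CH:5]1)[C:8](C#N)(C#N)[CH2:9]2` from its structures, the groups on the reacting atoms come first. In the furan ring of `C=C/C=C/[c:1]1[cH:5][cH:3][cH:6]o1`, C1 carries the butadienyl chain and is bonded to the ring oxygen. C6, bonded to the same oxygen at the other side, bears a hydrogen. In `[CH2:9]=[C:8](C#N)C#N`, C8 carries two cyano groups and C9 is a methylene end. C1-C9 and C6-C8 form, C9-C8 drops to a single bond, and C5-C3 rises to a double bond, which leaves the oxygen as a bridge in `C=C/C=C/[C@@]12C=C[C@@H](O1)C(C#N)(C#N)C2`. The step drawn here, read from left to right, is a Diels-Alder reaction.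

The forecaster reasoned that the furan ring would be a reluctant diene because its ring stabilisation would have to be surrendered. It reasoned that the two cyano groups on C8 should make the climb easier than with a simple acrylate. The forecaster argued that two new carbon-carbon single bonds in place of two pi bonds should release energy. It thought that the lost ring stabilisation and the bicyclic framework would eat much of that gain, and that the step would still run downhill.

The first question is how high the saddle point lies. Throughout, energies are given in electronic energy at ωB97M-V/def2-TZVP//B3LYP-D3(BJ)/def2-SVP in the gas phase and a barrier is counted from the separated molecules, unless something else is named. The calculation finds a barrier that comes to 14.0 kcal/mol in electronic energy above the separated molecules at ωB97M-V/def2-TZVP//B3LYP-D3(BJ)/def2-SVP in the gas phase. The blind forecast of 13.0 kcal/mol for the barrier in electronic energy above the separated molecules at ωB97M-V/def2-TZVP//B3LYP-D3(BJ)/def2-SVP in the gas phase proved 1.0 kcal/mol too low, which counts as a hit.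

This one saddle point carries several barriers, one for each kind of energy. Zero-point energy is the vibrational energy that a molecule keeps even in its lowest vibrational state. With that term included, the step has a barrier that comes to 15.1 kcal/mol in electronic energy with zero-point energy above the separated molecules at ωB97M-V/def2-TZVP//B3LYP-D3(BJ)/def2-SVP in the gas phase. Enthalpy gives a barrier that comes to 14.6 kcal/mol in enthalpy above the separated molecules at ωB97M-V/def2-TZVP//B3LYP-D3(BJ)/def2-SVP in the gas phase. Passing to free energy, the harmonic treatment yields a barrier that comes to 27.9 kcal/mol in free energy (harmonic, 1 atm) above the separated molecules at ωB97M-V/def2-TZVP//B3LYP-D3(BJ)/def2-SVP in the gas phase. The treatment of low modes after Grimme brings a barrier that comes to 28.6 kcal/mol in free energy (low modes after Grimme, 1 atm) above the separated molecules at ωB97M-V/def2-TZVP//B3LYP-D3(BJ)/def2-SVP in the gas phase. A change of standard state, with the harmonic treatment kept, leaves a barrier that comes to 26.0 kcal/mol in free energy (harmonic, 1 M) above the separated molecules at ωB97M-V/def2-TZVP//B3LYP-D3(BJ)/def2-SVP in the gas phase. That standard state with the low modes after Grimme yields a barrier that comes to 26.7 kcal/mol in free energy (low modes after Grimme, 1 M) above the separated molecules at ωB97M-V/def2-TZVP//B3LYP-D3(BJ)/def2-SVP in the gas phase.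

The step leads on to its product. The path ends with a -2.8 kcal/mol reaction energy in electronic energy between the minima at the two ends of the path at ωB97M-V/def2-TZVP//B3LYP-D3(BJ)/def2-SVP in the gas phase. It also shows a 7.7 kcal/mol reaction energy in electronic energy between the minima at the two ends of the path at B3LYP-D3(BJ)/def2-SVP in the gas phase. The step has a -10.0 kcal/mol reaction energy in electronic energy between the separate, relaxed molecules of the two sides at ωB97M-V/def2-TZVP//B3LYP-D3(BJ)/def2-SVP in the gas phase. The blind forecast of -15.0 kcal/mol for the reaction energy in electronic energy between the separate, relaxed molecules of the two sides at ωB97M-V/def2-TZVP//B3LYP-D3(BJ)/def2-SVP in the gas phase proved 5.0 kcal/mol too low.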